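Two bonds have to be made in `[CH:5]#[N+:9][NH-:6].c1cncc([C:3]#[CH:1])c1>>c1cncc(-[c:3]2[nH:6][n:9][cH:5][cH:1]2)c1`: C5-C1 and N6-C3. No bond has to be broken outright: C5-N9 and C1-C3 are triple bonds on the left, and each stays in place as a bond of the new ring. Two partners stand on the left. In one, C5 carries a hydrogen and is triply bonded to N9, which bears a formal positive charge; N9 is singly bonded to N6, which carries a hydrogen and a formal negative charge. In the other, C1 is the terminal alkyne carbon with its hydrogen, and C3 carries a six-membered ring with one ring nitrogen, joined at a ring carbon that is separated from the ring nitrogen by one further carbon. In the product, C3, N6, N9, C5 and C1 are closed into a pyrazole, a ring of five atoms, and the formal charges of N9 and N6 are gone. The drawing fixes the pairing of the ends: C5, the carbon end of the chain, ends up on the terminal carbon C1, and the nitrogen end, N6, ends up on C3. The six-membered ring thus stands on the ring carbon next to N6. Each of C5, C1 and N6 keeps its hydrogen, so no hydrogen has to move, and the six-membered ring takes part in none of the bonds that change. N9-N6 is drawn as a single bond on both sides. Both new bonds belong to the same step, and at its saddle point the reacting atoms form a ring of five atoms. How far each bond has got at that point cannot be read off the drawings, and this discussion does not take it up. What remains is the height of this one barrier.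

Energies are electronic, at B3LYP-D3(BJ)/def2-SVP; the barrier is counted from the complex of the two partners; each number in a solvent rests on single points at the gas-phase geometries and is set against the gas phase; 0.5 kcal/mol or less counts as about the same. In the calculation the step has a barrier of 11.0 kcal/mol in the gas phase. For acetonitrile, the conductor-like model raises the barrier by 0.5 kcal/mol; SMD leaves it unchanged to the tenth of a kcal/mol: both count as about the same as in the gas phase. For toluene, the conductor-like model raises the barrier by 0.3 kcal/mol; SMD lowers it by 0.2 kcal/mol: both count as about the same as in the gas phase. In the conductor-like model the barrier comes out about the same in acetonitrile and in toluene: 0.2 kcal/mol apart. By charge is meant the IAO charge. The labelled atoms are, as drawn, C5, N9 and N6 in the one partner and C1 and C3 in the other; at them C5-C1 and N6-C3 form, and N9-N6, C5-N9 and C1-C3 lose bond order. Signs aside, the labelled atoms bear 0.20 e less charge at the transition state than at the reactant end of the path. Take 100 steps computed alike whose labelled atoms bear over 0.10 e less charge, signs aside, at the transition state: acetonitrile in the conductor-like model lowers the barrier in 30 of them, leaves it about the same in 35 and raises it in 35; this step is among the 35 with about the same barrier; in SMD acetonitrile leaves this step's barrier about the same.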